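How far along its path does the saddle point lie in `CC[C:6]1=[CH:4][CH2:7][S:9](=O)(=O)[C@@H:8]1C>>CC/[C:6]([CH:4]=[CH2:7])=[CH:8]\C.O=[S:9]=O`, and where does that stand among steps of its kind?

Start with the bonds. C7-S9 breaks and C8-S9 breaks, and these two losses take the sulfur atom S9 out of the ring. C7-C4 rises to a double bond and C6-C8 rises to a double bond, while C4-C6 drops to a single bond. Every one of these five bonds changes in the same step. Each joins two atoms that are already bonded in the reactant, and no pair of atoms that stand apart there ends up bonded.

The step drawn here, read from left to right, is a cheletropic loss of sulfur dioxide from a 3-sulfolene to a diene.

Look at the left-hand structure, `CC[C:6]1=[CH:4][CH2:7][S:9](=O)(=O)[C@@H:8]1C`. It is a ring of five atoms, read round as C6, C4, C7, S9 and C8. S9 bears two oxygen atoms, each drawn with a double bond, and it is bonded to the two ring carbons C7 and C8. C4 and C6 share the double bond of the ring, and each of them is bonded to one of the carbons that hold the sulfur: C4 to C7, C6 to C8.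

Now the groups at these atoms. C7 is a methylene carbon, with two hydrogens and no other group. C4 bears one hydrogen. C6 bears an ethyl group. C8 bears a methyl group and one hydrogen, and it is the one stereocentre of the molecule, drawn with a defined configuration. The two carbons bonded to sulfur therefore differ: C7 carries no substituent and C8 carries the methyl group.

On the right stand two molecules. `[CH2:7]=[CH:4]/[C:6](=[CH:8]/C)CC` is the diene, whose four carbons C7, C4, C6 and C8 are linked in that order, with C7 as its methylene end. C6 still holds the ethyl group, and C8 still holds the methyl group and its hydrogen. The diene is drawn with the methyl group on C8 cis to the ethyl group on C6, and C8 is a stereocentre there no longer. `O=[S:9]=O` is sulfur dioxide: S9 with the two oxygen atoms it carried in the ring.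

Counted from the minimum at the reactant end of the path, the energies are electronic, at B3LYP-D3(BJ)/def2-SVP in the gas phase; how far a bond has come is measured by the share made of its change in Wiberg bond order from end to end of the path. The barrier comes to 18.5 kcal/mol, the reaction energy to +0.9 kcal/mol. At the saddle point C7-S9 measures 2.41 Å (bond order 0.30) and C8-S9 measures 2.18 Å (bond order 0.41). 54%: so far, on the mean, the two breaking bonds have come at the saddle point; over 408 steps of the class, computed alike, the median is 54%, and the middle eight tenths run from 50% to 58%: this step lies inside that span. Cut in two at their median reaction energy, +1.1 kcal/mol, these steps stand so: the half with the lower reaction energies has its saddle points at a median of 54%, the other half at 55%: within a point of each other: in this class the two halves do not part; this step is of the half with the lower reaction energies. Three classes, computed alike and ordered by their median reaction energies, each with that median and, behind it, the median of how far the bonds have come at its saddle points: 145 steps of the kind a 1,3-dipolar cycloaddition of an azide to an alkyne: -66.6 kcal/mol, 22%; 251 steps of the kind a [2+2] cycloaddition of two ketenes to a 4-alkylidene beta-lactone (the diketene type): -30.8 kcal/mol, 33%; this step's own class, 408 steps: +1.1 kcal/mol, 54%. Within 4 points of the median of this step's class: there lie eight of ten or more of its steps, and so much a next step of the class has to allow for. On the same geometries the more reliable ωB97M-V/def2-TZVP gives this step a barrier of 32.5 kcal/mol and a reaction energy of +14.4 kcal/mol. At ωB97M-V/def2-TZVP the median reaction energy for this step's class would be about +14 kcal/mol in place of +1.1 kcal/mol.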